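`CS[C:2](=[S:9])[O:7][C@H:6](C=O)[CH2:5]C(F)(F)F`

The reacting atoms form a ring of six atoms, H5, C5, C6, O7, C2 and S9, in this reaction: `CS[C:2](=[S:9])[O:7][C@H:6](C=O)[CH2:5]C(F)(F)F>>CS[C:2]([SH:9])=[O:7].O=C/[CH:6]=[CH:5]/C(F)(F)F`

The step drawn here, read from left to right, is a Chugaev elimination.

In the reactant `CS[C:2](=[S:9])[O:7][C@H:6](C=O)[CH2:5]C(F)(F)F`, C2 carries a methylthio group, is double-bonded to S9 and single-bonded to O7. O7 links C2 to C6, a stereocentre that also bears the aldehyde group. C5 is bonded to C6 and holds the trifluoromethyl group and H5. Read along the chain, C5 is bonded to C6, C6 to O7, O7 to C2 and C2 to S9. H5, on C5, is the atom that passes from carbon to sulfur, so the chain closes to the ring.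

Three drawn changes define the step: H5-S9 forms, H5-C5 breaks and C6-O7 breaks. C5-C6 rises to a double bond, O7-C2 rises to a double bond, and C2-S9 drops to a single bond. The products are `CS[C:2](=[O:7])[SH:9]` and `O=C/[CH:6]=[CH:5]/C(F)(F)F`. In the one, C2 holds O7 by a double bond and S9 by a single bond, and S9 carries the former H5. In the other, C5 and C6 are the two carbons of the new double bond, with the trifluoromethyl group on C5 and the aldehyde group on C6.

The path runs in one stage. The setting, unless another is named: electronic energy, B3LYP-D3(BJ)/def2-SVP, the gas phase, with a barrier measured from the minimum at the reactant end of the path. Throughout, by bond order is meant the Wiberg bond order in the IAO basis.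

The bonds to watch are H5-S9, H5-C5 and C6-O7. At 2% of the stretch of the path in which the bonds change, the electronic energy at B3LYP-D3(BJ)/def2-SVP in the gas phase is 19.8 kcal/mol above the minimum at the reactant end of the path, with H5-S9 at 2.22 Å (bond order 0.05), H5-C5 at 1.09 Å (0.87), C6-O7 at 1.49 Å (0.86).

Where on the stretch does the transition state lie? The transition state comes at 57% of the stretch of the path in which the bonds change.

How high is the barrier at that point? The climb comes out as a 34.8 kcal/mol barrier at B3LYP-D3(BJ)/def2-SVP in the gas phase, in electronic energy, above the minimum at the reactant end of the path. Beside it stands a 42.8 kcal/mol barrier at ωB97M-V/def2-TZVP//B3LYP-D3(BJ)/def2-SVP in the gas phase, in electronic energy, above the minimum at the reactant end of the path.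

Which lengths do H5-S9, H5-C5 and C6-O7 have at the transition state? At 57% of the stretch of the path in which the bonds change, the electronic energy at B3LYP-D3(BJ)/def2-SVP in the gas phase is 34.8 kcal/mol above the minimum at the reactant end of the path, with H5-S9 at 1.79 Å (bond order 0.32), H5-C5 at 1.24 Å (0.58), C6-O7 at 2.02 Å (0.34).

How far have these three bonds come there, in bond order? The three forming and breaking bonds have made 44% of their change in bond order at the transition state, on average: by that measure (under 40% early, over 60% late) it is central; where it lies on the way, in per cent of the stretch, is another measure.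

Further along, what stands at H5 and at O7? At 75% of the stretch of the path in which the bonds change, the electronic energy at B3LYP-D3(BJ)/def2-SVP in the gas phase is 27.6 kcal/mol above the minimum at the reactant end of the path, with H5-S9 at 1.41 Å (bond order 0.78), H5-C5 at 1.66 Å (0.16), C6-O7 at 2.13 Å (0.12).

At 75% of that stretch the path is not yet at its end: the energy there lies 25.0 kcal/mol above the minimum at the product end of the path. The step carries a 2.6 kcal/mol reaction energy at B3LYP-D3(BJ)/def2-SVP in the gas phase, in electronic energy, between the minima at the two ends of the path.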